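`C[C:2]#[CH:4].CO[B:5](OC)[Cl:1]`

Which number do I give when someone asks for the barrier of this step?

Let us begin with the bonds: C2-B5 forms, C4-Cl1 forms and B5-Cl1 breaks. Here is the step as drawn: `C[C:2]#[CH:4].CO[B:5](OC)[Cl:1]>>CO[B:5](OC)/[C:2](C)=[CH:4]\[Cl:1]`. On the left, C2 carries the methyl group and C4 carries a hydrogen, while boron holds two methoxy groups and the chlorine. On the right, the methoxy groups are still on boron, boron is on C2 and the chlorine is on C4. C2-C4 is a triple bond on the left and a double bond on the right.

As drawn, from left to right, this step is a haloboration of an alkyne, boron and the halogen adding to one side over four centres.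

Between those two ends lies one saddle point, and your question comes down to a few smaller ones. How high is it? What happens to that height when we count a different kind of energy? What happens when we change the level of theory, or the medium?

We need a convention for the starting number: unless something else is named, barriers are counted from the separated molecules and given in electronic energy, in the gas phase, at ωB97M-V/def2-TZVP//B3LYP-D3(BJ)/def2-SVP. The calculation gives a 33.5 kcal/mol barrier at ωB97M-V/def2-TZVP//B3LYP-D3(BJ)/def2-SVP in the gas phase, in electronic energy, above the separated molecules.

Now keep the saddle point and change the kind of energy, one step at a time. With zero-point energy included, the step has a 34.0 kcal/mol barrier at ωB97M-V/def2-TZVP//B3LYP-D3(BJ)/def2-SVP in the gas phase, in electronic energy with zero-point energy, above the separated molecules. Enthalpy comes next, with a 33.4 kcal/mol barrier at ωB97M-V/def2-TZVP//B3LYP-D3(BJ)/def2-SVP in the gas phase, in enthalpy, above the separated molecules.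

Then comes the quantity many people mean when they say barrier. The free energy of activation is the difference in Gibbs free energy between the saddle point and the separated starting molecules, at a chosen temperature and standard state. In the harmonic treatment, the step has a 46.4 kcal/mol barrier at ωB97M-V/def2-TZVP//B3LYP-D3(BJ)/def2-SVP in the gas phase, in free energy (harmonic, 1 atm), above the separated molecules. Treating the low modes after Grimme gives a 45.9 kcal/mol barrier at ωB97M-V/def2-TZVP//B3LYP-D3(BJ)/def2-SVP in the gas phase, in free energy (low modes after Grimme, 1 atm), above the separated molecules. Changing the standard state gives a 44.5 kcal/mol barrier at ωB97M-V/def2-TZVP//B3LYP-D3(BJ)/def2-SVP in the gas phase, in free energy (harmonic, 1 M), above the separated molecules. With the low modes treated after Grimme, the same change gives a 44.0 kcal/mol barrier at ωB97M-V/def2-TZVP//B3LYP-D3(BJ)/def2-SVP in the gas phase, in free energy (low modes after Grimme, 1 M), above the separated molecules.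

Next, hold the geometries still and change the level: the barrier in electronic energy above the separated molecules in the gas phase, always with the saddle point and the minima on both sides as optimised at B3LYP-D3(BJ)/def2-SVP, comes to 28.8 kcal/mol at B3LYP-D3(BJ)/def2-SVP, 35.8 kcal/mol at B3LYP/6-31G(d), 28.8 kcal/mol at B3LYP-D3(BJ)/6-31G(d), 35.8 kcal/mol at M06-2X/def2-TZVP and 33.5 kcal/mol at ωB97M-V/def2-TZVP. Against the geometry's own level, in electronic energy in the gas phase, the change from B3LYP-D3(BJ)/def2-SVP to B3LYP/6-31G(d)//B3LYP-D3(BJ)/def2-SVP raises the barrier, counted from the separated molecules, by 7.0 kcal/mol. In a second comparison, in electronic energy in the gas phase, the change from B3LYP-D3(BJ)/def2-SVP to M06-2X/def2-TZVP//B3LYP-D3(BJ)/def2-SVP raises the barrier, counted from the separated molecules, by 7.0 kcal/mol. And in a third comparison, in electronic energy in the gas phase, the change from B3LYP-D3(BJ)/def2-SVP to B3LYP-D3(BJ)/6-31G(d)//B3LYP-D3(BJ)/def2-SVP moves the barrier, counted from the separated molecules, by 0.0 kcal/mol: the two values count as about the same.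

The continuum media come last. For one solvent, at B3LYP-D3(BJ)/def2-SVP, in electronic energy, a conductor-like polarizable continuum model of acetonitrile in place of the gas phase moves the barrier, counted from the separated molecules, by 0.7 kcal/mol: the two values count as about the same, and at B3LYP-D3(BJ)/def2-SVP, in electronic energy, the SMD (solvation model based on density) continuum model of acetonitrile in place of the gas phase moves the barrier, counted from the separated molecules, by 0.2 kcal/mol: the two values count as about the same. For a second solvent, at B3LYP-D3(BJ)/def2-SVP, in electronic energy, a conductor-like polarizable continuum model of toluene in place of the gas phase moves the barrier, counted from the separated molecules, by 0.3 kcal/mol: the two values count as about the same, and at B3LYP-D3(BJ)/def2-SVP, in electronic energy, the SMD (solvation model based on density) continuum model of toluene in place of the gas phase moves the barrier, counted from the separated molecules, by 0.6 kcal/mol: the two values count as about the same.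

That leaves the far end of the path, where the step leads.

The step has a reaction energy of -8.7 kcal/mol at B3LYP-D3(BJ)/def2-SVP in the gas phase, in electronic energy, between the minima at the two ends of the path.

It also has a reaction energy of -7.4 kcal/mol at ωB97M-V/def2-TZVP//B3LYP-D3(BJ)/def2-SVP in the gas phase, in electronic energy, between the minima at the two ends of the path.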